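Take nothing on trust, and begin at the reactant end of the path, where every bond still stands as drawn: `CC/[CH:5]=[N+:3](/C)[O-:6].C/[CH:9]=[CH:8]/C(F)(F)F>>CC[C@H:5]1[N:3](C)[O:6][C@@H:9](C)[C@@H:8]1C(F)(F)F`. The step drawn here, read from left to right, is a 1,3-dipolar cycloaddition of a nitrone to an alkene.

Read the left side atom by atom. C5 carries an ethyl group and a hydrogen and is double-bonded to N3. N3 carries a methyl group and a formal positive charge. O6 is bonded to N3 and carries a formal negative charge. C5 and O6 are the two ends of the three-atom chain C5, N3, O6. In the other partner, C9 carries a methyl group, C8 carries the trifluoromethyl group, and a double bond joins C8 to C9. On the right side stands a ring of five atoms: C5, N3, O6, C9 and C8. In that ring N3 keeps its methyl group and stays bonded to O6, and C8 stands between C5 and C9. Two bonds form, C5-C8 and O6-C9. C5-N3 drops to a single bond, and C8-C9 drops to a single bond. The transition state on this path is exo. Endo and exo go by the alkene's methyl group here, and not by its trifluoromethyl group.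

A sceptic fixes the terms before admitting any number. For the energies, unless something else is named, barriers are counted from the complex of the two partners and given in electronic energy, in the gas phase, at B3LYP-D3(BJ)/def2-SVP. For the bonds, by bond order is meant the Wiberg bond order in the IAO basis.

How far apart do C5 and C8 stand on the climb, and O6 and C9? At 50% of the stretch of the path in which the bonds change, the electronic energy at B3LYP-D3(BJ)/def2-SVP in the gas phase is 14.8 kcal/mol above the complex of the two partners, with C5-C8 at 2.23 Å (bond order 0.35), O6-C9 at 2.06 Å (0.36).

Where does the transition state lie? 52% of the stretch of the path in which the bonds change lies before the transition state.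

How high does that saddle point stand? The calculation gives a barrier of 14.9 kcal/mol in electronic energy above the complex of the two partners at B3LYP-D3(BJ)/def2-SVP in the gas phase. Right beside it stands a barrier of 17.8 kcal/mol in electronic energy above the complex of the two partners at ωB97M-V/def2-TZVP//B3LYP-D3(BJ)/def2-SVP in the gas phase.

How far have the bond changes come there? Judged by how far the bond changes have come at the transition state, 38% on average (under 40% early, over 60% late), the transition state is early; the per cent of the stretch says where it lies on the way, which is another measure.

Does either new bond stand ahead of the other at the transition state? At the transition state, O6-C9 and C5-C8 are about equally far along.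

Do C5-C8 and O6-C9 change together, or one after the other? Along the path O6-C9 and C5-C8 change together.

Checked bond by bond, where is each of the two half changed? C5-C8 is half changed at 60% of the stretch of the path in which the bonds change, and O6-C9 is half changed at 59% of that stretch. Along the path the bonds change in one stage.

What do C5-C8 and O6-C9 look like beyond the saddle point? At 73% of the stretch of the path in which the bonds change, the electronic energy at B3LYP-D3(BJ)/def2-SVP in the gas phase is 8.6 kcal/mol above the complex of the two partners, with C5-C8 at 1.94 Å (bond order 0.67), O6-C9 at 1.82 Å (0.65).

From the point at 73% of that stretch the energy has 31.1 kcal/mol yet to fall to the minimum at the product end of the path. For the whole step, the calculation finds a -22.5 kcal/mol reaction energy in electronic energy between the minima at the two ends of the path at B3LYP-D3(BJ)/def2-SVP in the gas phase.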